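`CCC[CH2:2][C:5](=O)[N-:7][Br:9]`

Study notes, one step, read from the drawing. N7 carries a formal negative charge and a bromine, Br9. N7 is bonded to the carbonyl carbon C5, which also holds the oxygen and the methylene C2. C2 is the near end of a straight four-carbon chain, so the carbon on C5 is a primary one.

The step as drawn: `CCC[CH2:2][C:5](=O)[N-:7][Br:9]>>CCC[CH2:2][N:7]=[C:5]=O.[Br-:9]`.

As drawn, from left to right, this step is a Hofmann rearrangement of an N-haloamide anion to an isocyanate and a halide ion.

Reading the two sides against each other: C2-N7 forms, C2-C5 breaks and N7-Br9 breaks, all in the same step, so two bonds break and one forms. C5-N7 rises to a double bond. The right side holds a neutral chain with the nitrogen now on C2, plus a free bromide.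

What would one guess from the structures alone? The forecaster reasoned that the nitrogen lone pair would push the bromide out as the migrating carbon arrived. C2 should be a weak migrator with little ability to stabilise positive character at the saddle point. Bromide should leave easily, and the polar continuum should stabilise it as it goes. The forecaster judged that the delocalisation in the amide anion would add some cost on the way up. The forecaster concluded that these points would set the barrier.

For the overall step, the forecaster expected a clear release of energy. The forecaster argued that a weak nitrogen-bromine bond and a carbon-carbon bond would be traded for a strong carbon-nitrogen bond in the isocyanate. Charge should also move from a delocalised amide nitrogen onto a free bromide, and that shift should pay in a polar continuum.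

Now the numbers, and first what they count. Energies are given in electronic energy at ωB97M-V/def2-TZVP//B3LYP-D3(BJ)/ma-def2-SVP (with p functions on hydrogen) in a conductor-like polarizable continuum model of water, unless something else is named, and a barrier is counted from the reactant at its lowest located minimum; the geometries were optimised in that medium too.

How high is the saddle point above the anion? The calculation gives an 18.7 kcal/mol barrier in electronic energy above the reactant at its lowest located minimum at ωB97M-V/def2-TZVP//B3LYP-D3(BJ)/ma-def2-SVP (with p functions on hydrogen) in a conductor-like polarizable continuum model of water.

The blind forecast of 22.0 kcal/mol for the barrier in electronic energy above the reactant at its lowest located minimum at ωB97M-V/def2-TZVP//B3LYP-D3(BJ)/ma-def2-SVP (with p functions on hydrogen) in a conductor-like polarizable continuum model of water was 3.3 kcal/mol too high.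

From where else can one count? The minimum at the reactant end of the path is a starting point of its own, and from there the same saddle point has an 18.2 kcal/mol barrier in electronic energy above the minimum at the reactant end of the path at ωB97M-V/def2-TZVP//B3LYP-D3(BJ)/ma-def2-SVP (with p functions on hydrogen) in a conductor-like polarizable continuum model of water.

Next, the level of theory, with the geometries left alone. The barrier in electronic energy above the reactant at its lowest located minimum in a conductor-like polarizable continuum model of water, always with the saddle point and the minima on both sides as optimised at B3LYP-D3(BJ)/ma-def2-SVP (with p functions on hydrogen), comes to 15.8 kcal/mol at B3LYP-D3(BJ)/ma-def2-SVP (with p functions on hydrogen), 18.3 kcal/mol at M06-2X/def2-TZVP, 18.2 kcal/mol at ωB97X-D/def2-TZVP and 18.7 kcal/mol at ωB97M-V/def2-TZVP.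

Last, where the step leads. The separated products give a reaction energy in electronic energy between the separate, relaxed molecules of the two sides at ωB97M-V/def2-TZVP//B3LYP-D3(BJ)/ma-def2-SVP (with p functions on hydrogen) in a conductor-like polarizable continuum model of water that comes to -37.8 kcal/mol.

The blind forecast of -32.0 kcal/mol for the reaction energy in electronic energy between the separate, relaxed molecules of the two sides at ωB97M-V/def2-TZVP//B3LYP-D3(BJ)/ma-def2-SVP (with p functions on hydrogen) in a conductor-like polarizable continuum model of water was 5.8 kcal/mol too high.

The path ends show a reaction energy in electronic energy between the minima at the two ends of the path at ωB97M-V/def2-TZVP//B3LYP-D3(BJ)/ma-def2-SVP (with p functions on hydrogen) in a conductor-like polarizable continuum model of water that comes to -40.7 kcal/mol.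

The same ends also have a reaction energy in electronic energy between the minima at the two ends of the path at B3LYP-D3(BJ)/ma-def2-SVP (with p functions on hydrogen) in a conductor-like polarizable continuum model of water that comes to -43.4 kcal/mol.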